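`[BH3-:4][NH3+:3].C[C:2](C)=[N:5]CC#N`

Two methyl groups sit on the imine carbon C2 and a cyanomethyl group sits on the imine nitrogen N5, while the amine borane carries three hydrogens on B4 and three on N3: `[BH3-:4][NH3+:3].C[C:2](C)=[N:5]CC#N>>[BH2:4][NH2:3].C[CH:2](C)[NH:5]CC#N`. The step drawn here, read from left to right, is a transfer of two hydrogens from an amine borane to an imine. In the amine borane, a single bond joins B4, with a formal negative charge, to N3, with a formal positive charge. H4 is one of the hydrogens on B4, and H3 is one of those on N3. Two bonds break, B4-H4 and H3-N3, and two form, H4-C2 and H3-N5. C2-N5 drops to a single bond. In the products, C2 bears the former H4 and N5 bears the former H3, while B4 and N3 carry two hydrogens each and no formal charge. Harmonic frequencies, geometries and energies all come from B3LYP-D3(BJ)/def2-SVP, gas phase; both barriers are heights above the separated molecules; throughout this class two molecules meet at the saddle point. The energy that vibrations keep at absolute zero, the zero-point energy, differs between starting point and saddle point: that difference is added to the electronic barrier. This step's barrier goes from 2.9 kcal/mol in electronic energy to 2.2 kcal/mol with zero-point energy: by -0.7 kcal/mol. 113 of this class's steps give a median correction of -1.4 kcal/mol; their middle four fifths span -1.9 kcal/mol to -0.8 kcal/mol; the step told here lies over that range. Once 1.4 kcal/mol was taken off, the electronic barrier came within the margin, 0.6 kcal/mol, of the barrier with zero-point energy in at least four of five counted steps; estimate a further step likewise. For this step the median correction gives 1.5 kcal/mol, the computed barrier 2.2 kcal/mol: a gap of 0.7 kcal/mol, outside the margin. B3LYP-D3(BJ)/def2-SVP puts this step's electronic barrier too low: on the same geometries ωB97M-V/def2-TZVP gives 11.1 kcal/mol.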